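`C[C:9](=[O:5])[C:3](C(F)F)=[C:6]=[O:1].C1C[C:2](=[O:7])C1>>C[C:9]1=[C:3](C(F)F)[C:6](=[O:1])[O:7][C:2]2(CCC2)[O:5]1`

`C[C:9](=[O:5])[C:3](c1ncco1)=[C:6]=[O:1].C1C[C:2](=[O:7])C1>>C[C:9]1=[C:3](c2ncco2)[C:6](=[O:1])[O:7][C:2]2(CCC2)[O:5]1`

Taken from left to right as drawn, each of the two reactions is a [4+2] cycloaddition of an alpha-oxoketene with a carbonyl compound to a 1,3-dioxin-4-one.

The one change between the two reactions is the group on C3: the difluoromethyl member carries a difluoromethyl group there, and the oxazol-2-yl member carries an oxazol-2-yl ring, joined through its carbon between nitrogen and oxygen. The left-hand side of each member holds two separate molecules. One is the ketene, in which C3 is doubly bonded to C6, C6 is doubly bonded to O1, and C3 also bears an acetyl group with its carbonyl C9 and O5. The other is cyclobutanone, with its carbonyl C2 and O7. The right-hand side of each member is one molecule, which holds a six-membered ring and a four-membered ring sharing one carbon atom. Two bonds stand there that the left-hand side does not have: O5-C2 and C6-O7 are new, and they close the ring O5, C9, C3, C6, O7, C2. No link between two atoms is gone. C2-O7 drops to a single bond, as do O5-C9 and C3-C6, while C9-C3 rises to a double bond. On each side the changed group stands directly on C3, an atom whose bonds to C9 and C6 both change. C3 is bonded to C6, one end of C6-O7, and the atoms of O5-C2 lie further off.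

The structures of reactants and products were optimised once, at B3LYP-D3(BJ)/def2-SVP, and both levels use them; one definition serves both members: right-hand side less left-hand side, taken between the separate, relaxed molecules of the two sides; what is compared throughout is the electronic reaction energy in the gas phase; two reaction energies within 1.0 kcal/mol of each other are too close to call; otherwise the more negative one is named as the lower. The difluoromethyl member's reaction energy at B3LYP/def2-SVP amounts to -25.9 kcal/mol, the oxazol-2-yl member's to -24.0 kcal/mol; the difference comes to 1.9 kcal/mol, and the lower value belongs to the difluoromethyl member. At B3LYP-D3(BJ)/def2-SVP the difluoromethyl member shows a reaction energy of -32.6 kcal/mol, the oxazol-2-yl member one of -30.8 kcal/mol, so that the difluoromethyl member lies 1.8 kcal/mol lower. On paper, the oxazol-2-yl member's reaction forwards and the difluoromethyl member's backwards add up to an exchange, whose energy is the oxazol-2-yl member's reaction energy less the difluoromethyl member's. As the level changes, the difluoromethyl member's reaction energy shifts by -6.7 kcal/mol, the oxazol-2-yl member's by -6.8 kcal/mol; the difference between the two changes by 0.1 kcal/mol, from +1.9 kcal/mol to +1.8 kcal/mol. In this class, where 828 pairs of 470 reactions are counted, by size, reaction energies shift by 5.6 kcal/mol in the median and differences change by 0.5 kcal/mol; eight in ten differences change by no more than 1.1 kcal/mol; for the 572 pairs that can be ranked at B3LYP/def2-SVP, the ranking at B3LYP-D3(BJ)/def2-SVP is the same in 503, reversed in 1 and too close to call in 68; the pairs counted for the class include this pair. On a further pair from this class, take the difference at B3LYP-D3(BJ)/def2-SVP to be its value at B3LYP/def2-SVP: within 1.1 kcal/mol of that value eight times out of ten; the ranking is kept in 503 of 572 ranked pairs; one reaction energy alone shifts by 5.6 kcal/mol in the median, at least double the 0.5 kcal/mol of a difference; the 1.1 kcal/mol reflects how the differences scatter, not how accurate either level is. For this pair the rule is off by 0.1 kcal/mol, a miss within the 1.1 kcal/mol that covers eight pairs in ten; the difluoromethyl member stays the lower member, at B3LYP/def2-SVP and at B3LYP-D3(BJ)/def2-SVP.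

How often such an estimate holds was counted on some computed cases of the class; for further cases it may hold less often.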